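Note to self on this one, so I can rebuild it later. The forecaster could see the structures, the bonds that change, the level and the medium, and it could see no number of the calculation: no energy, no length, no orbital level.

The step as drawn: `[CH:2]#[N+:9][CH2-:3].COc1cccc(C[C:8]#[CH:1])c1>>COc1cccc(C[C:8]2=[CH:1][CH:2]=[N:9][CH2:3]2)c1`. As drawn, from left to right, this step is a 1,3-dipolar cycloaddition of a nitrile ylide to an alkyne. Partner A is `[CH:2]#[N+:9][CH2-:3]`, which bears C2, C3 and N9, and partner B is `[CH:1]#[C:8]Cc1cccc(OC)c1`, which bears C1 and C8.

Reading the drawing first. Partner A is a chain of C2, N9 and C3, with a positive charge on N9 and a negative charge on C3. Partner B ends in a carbon-carbon triple bond between C1 and C8. C1 carries one hydrogen, and C8 carries a methylene linked to a benzene ring with a methoxy group. Two new bonds are needed, C2-C1 and C3-C8. The product holds a five-membered ring with one nitrogen in it. The drawn product has a double bond between C8 and C1 and another between C2 and N9, with C3 as a methylene.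

The forecaster reasoned that partner A would be among the most reactive dipoles, with frontier orbitals lying high. It judged that the dipole would already be bent. The forecaster assumed that partner B would behave as an unactivated alkyne. It thought the methoxy group would be too remote to matter. The forecaster concluded that the climb from the complex of the two partners would be easy. The two forming bonds should be clearly unequal. C2 should close in on the unsubstituted C1, since that pairing would meet no obstruction. The forecaster expected C2-C1 to be the short one of the pair. C3-C8 should trail and stay long, since C8 would be the substituted end. A reactive dipole meeting a weakly perturbed alkyne should give an early transition state.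

Now the calculation, starting with what kind of point the top of the climb is. The optimised saddle point has a single imaginary frequency of 430i cm-1, and the path has a single stage. Before any energy, the convention for these notes: the level is ωB97M-V/def2-TZVP//B3LYP-D3(BJ)/def2-SVP in the gas phase, the energies are given in electronic energy and a barrier is counted from the complex of the two partners, unless something else is named.

Frontier orbitals of the two partners come next. Partner A has the HOMO of partner A at -5.8 eV at B3LYP-D3(BJ)/def2-SVP and the LUMO of partner A at -0.5 eV at B3LYP-D3(BJ)/def2-SVP. Partner B has the HOMO of partner B at -6.0 eV at B3LYP-D3(BJ)/def2-SVP and the LUMO of partner B at -0.2 eV at B3LYP-D3(BJ)/def2-SVP. The gap from the HOMO of partner A to the LUMO of partner B at B3LYP-D3(BJ)/def2-SVP, 5.6 eV, and the gap from the HOMO of partner B to the LUMO of partner A at B3LYP-D3(BJ)/def2-SVP, 5.6 eV, are about the same.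

Then the cost of bending each partner into its saddle-point geometry, and what the contact pays back. The electronic distortion energy of partner B at B3LYP-D3(BJ)/def2-SVP in the gas phase, 7.5 kcal/mol, is smaller than that of partner A, 10.7 kcal/mol. Against that stands an electronic interaction energy of -12.0 kcal/mol between the two distorted partners at the transition state at B3LYP-D3(BJ)/def2-SVP in the gas phase.

Continuum media come next, two of them. The barrier, counted from the separated molecules, rises by 1.3 kcal/mol on the way from the gas phase into the SMD (solvation model based on density) continuum model of toluene, at B3LYP-D3(BJ)/def2-SVP, in electronic energy. The barrier, counted from the separated molecules, rises by 2.4 kcal/mol on the way from the gas phase into the SMD (solvation model based on density) continuum model of acetonitrile, at B3LYP-D3(BJ)/def2-SVP, in electronic energy.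

The whole step comes to a -90.2 kcal/mol reaction energy at ωB97M-V/def2-TZVP//B3LYP-D3(BJ)/def2-SVP in the gas phase, in electronic energy, between the minima at the two ends of the path. Then the climb itself. Level after level on the same structures (the saddle point and the minima on both sides, from B3LYP-D3(BJ)/def2-SVP), the barrier in electronic energy above the complex of the two partners in the gas phase reads 13.1 kcal/mol at B3LYP-D3(BJ)/def2-SVP, 14.6 kcal/mol at M06-2X/6-311+G(d,p), 11.6 kcal/mol at PBE0-D3(BJ)/def2-SVP, 15.5 kcal/mol at ωB97X-D/6-311+G(d,p) and 14.5 kcal/mol at ωB97M-V/def2-TZVP. The blind forecast of 12.0 kcal/mol for the barrier in electronic energy above the complex of the two partners at ωB97M-V/def2-TZVP//B3LYP-D3(BJ)/def2-SVP in the gas phase turned out 2.5 kcal/mol too low.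

Next, the geometry of the two forming bonds. The saddle point has a C2-C1 distance of 2.43 Å at the transition state. The forecast of 2.25 Å for C2-C1 turned out 0.18 Å too short. The other new bond shows a C3-C8 distance of 2.46 Å. The forecast of 2.62 Å for C3-C8 turned out 0.16 Å too long. For scale, the product end of the path has a C2-C1 distance of 1.47 Å at the product end of the path and a C3-C8 distance of 1.51 Å.

Last question: how far the bonds have moved by the saddle point. By bond order is meant the Wiberg bond order in the IAO basis, by charge the IAO charge, at B3LYP-D3(BJ)/def2-SVP. C2 shows a charge of -0.23 e on C2 at the reactant end of the path and a charge of -0.12 e on C2 at the transition state. C3 shows a charge of -0.25 e on C3 at the reactant end of the path and a charge of -0.23 e on C3 at the transition state. The forming bonds stand with C2-C1 with a bond order of 0.23 and C3-C8 with a bond order of 0.21. Inside the partners, the same structure has C1-C8 with a bond order of 2.63 and N9-C3 with a bond order of 1.47. At the transition state, C3-C8 and C2-C1 are about equally far along. In the motion across the saddle, C2-C1 makes up 48% of the stretching of the two forming bonds in the imaginary mode, and C3-C8 makes up 52% of the stretching of the two forming bonds in the imaginary mode. On average the two forming bonds stand at 21% of their change in bond order at the transition state, with a synchronicity of 1.00 at the transition state. The blind forecast that the transition state would be early holds: the saddle point is early.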